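`[N:7]1([CH2:4][CH2:3][CH:1]([N:5]2C(Nc3ccccc3C2)=O)[CH2:6][CH2:2]1)C(O[C@@H](Cc1cc2cn[nH]c2c(c1)C)c1nccc(C#N)c1)=O`

We start at the saturated ring C2-C6-C1-C3-C4-N7, the part that folds, and we put the whole molecule on the board: `[N:7]1([CH2:4][CH2:3][CH:1]([N:5]2C(Nc3ccccc3C2)=O)[CH2:6][CH2:2]1)C(O[C@@H](Cc1cc2cn[nH]c2c(c1)C)c1nccc(C#N)c1)=O`.

The motion is a piperidine ring passing out of its chair.

We walk around that ring now. C2, C6, C3 and C4 are plain methylenes, and the ring has only these carbons plus C1 and N7 in it. C1 is the branch point on the carbon side, and N7 is the branch point across from it.

The origin of the geometries and energies is a neural network potential named OrbMol v2.

On C1 sits N5, a nitrogen of a cyclic urea. N5 is bonded to the urea carbonyl and to a methylene, and that methylene runs into a fused benzene ring. The other urea nitrogen carries a hydrogen and joins the same benzene ring. On N7 sits a carbamate. Its carbonyl leads through oxygen to a stereogenic carbon, which bears a pyridine with a cyano group and a methylene running out to a methylated indazole. All of this rides along on the ring as it folds.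

The drawing leaves several things open, and we write them on the board. Which chair do we start from, and what is the other end of the path? How much pucker does the ring hold at the transition state? What does N7, tied to its carbonyl, do along the way? How tall is the climb, and how do the two ends compare?

The chair is the one in which N5 on C1 is equatorial. From the chair the ring passes to a boat-like form. At the transition state the total pucker of the ring comes to 0.61 Å; it is 0.56 Å in the chair and 0.74 Å in the boat-like form. The angle sum at N7 reads 360° at the saddle point, against about 355° in the chair and about 360° in the boat-like form.

The potential aims to copy ωB97M-V in def2-TZVPD.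

With the shapes on the board, we turn to the energies along this same path.

Gas-phase electronic energy is meant, counted from the starting minimum, unless noted.

The ring makes a climb of 5.8 kcal/mol in electronic energy to the saddle point, and the same step carries a free energy barrier of 6.4 kcal/mol at 298 K (Grimme's treatment of low modes).

The path was traced from a single initial conformer.

The end minus the start comes to -0.6 kcal/mol in electronic energy, and the two count as level. The free energy of the step at 298 K comes to 0.1 kcal/mol.

Other ways out of this chair, and the other chair, were not computed.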